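Which bonds have to be made and broken in `C[N+:2](=[CH2:6])[C-:3](C#N)[C:7](C1CCC1)=[O:9]>>C[N:2]1[CH2:6][O:9][C:7](C2CCC2)=[C:3]1C#N`?

The step drawn here, read from left to right, is a ring closure of an acyl azomethine ylide to a 4-oxazoline.

What changes between the labelled atoms? The one new bond is C6-O9, between the methylene carbon and the carbonyl oxygen. N2-C6 drops to a single bond. C7-O9 drops to a single bond. C3-C7 rises to a double bond.

What sits at these atoms in the reactant? In `C[N+:2](=[CH2:6])[C-:3](C#N)[C:7](C1CCC1)=[O:9]`, N2 carries the formal positive charge and bears a methyl group, with a double bond to the methylene carbon C6 and a single bond to C3. C3 carries the formal negative charge and bears the cyano group. C7 is the ketone carbon: it is joined to C3, bears the cyclobutyl group and has a double bond to O9.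

What is new in the product? In `C[N:2]1[CH2:6][O:9][C:7](C2CCC2)=[C:3]1C#N`, the new bond closes a five-membered ring that holds one nitrogen and one oxygen. C6 now bears N2 and O9, and O9 bridges C6 and C7 as an ether oxygen. N2 and C3 carry no formal charge.

Counted from the reactant at its lowest located minimum: electronic energies, gas phase, geometries from B3LYP-D3(BJ)/def2-SVP throughout. This step's barrier is 11.4 kcal/mol at B3LYP-D3(BJ)/def2-SVP and 9.4 kcal/mol at ωB97M-V/def2-TZVP: it moves by -2.0 kcal/mol. In its class the 55 steps computed alike have a median move of -2.0 kcal/mol; eight of ten are found in the span from -2.6 kcal/mol to -0.7 kcal/mol: this step lies inside that span. The ωB97M-V/def2-TZVP barrier of a next step computed alike is estimated from its B3LYP-D3(BJ)/def2-SVP barrier by adding the class's median, and 1.3 kcal/mol is the allowance: eight of ten or more of the steps counted came within the allowance. Left as they are, this step's two barriers are 2.0 kcal/mol apart; the sum comes to 9.4 kcal/mol with the median, 0.0 kcal/mol away: within the allowance. The 55 steps counted include this step.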